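Which bonds have to be made and broken, and between which of the labelled atoms, can be read off the reaction as drawn: `O=[C:9]=[CH:1]Br.BrC=[C:3]=[O:5]>>O=[C:9]1[C@H:1](Br)/[C:3](=C\Br)[O:5]1`. As drawn, from left to right, this step is a [2+2] cycloaddition of two ketenes to a 4-alkylidene beta-lactone (the diketene type). On the left stand two molecules of one compound, bromoketene, with different atoms labelled. In one copy, C9 is the central ketene carbon and C1 is the carbon bearing bromine. In the other copy, C3 is the central ketene carbon and O5 is the oxygen on it. On the right stands one molecule, a ring compound. Two bonds form: C1-C3 links the bromine-bearing carbon of one ketene to the central carbon of the other, and C9-O5 links the central carbon of the one to the oxygen of the other. No bond breaks outright. C1-C9 drops to a single bond, and C3-O5 drops to a single bond. The new ring holds four atoms. C1 is drawn as a stereocentre with one defined configuration. C3 carries a double bond out of the ring to a carbon bearing bromine, drawn with one defined geometry. The geometries, the harmonic frequencies and the energies all come from one level, B3LYP-D3(BJ)/def2-SVP in the gas phase; in this class two molecules become one; both reaction energies are differences between the separate, relaxed molecules of the two sides, product side less reactant side. The electronic reaction energy of this step, -34.5 kcal/mol, becomes -30.4 kcal/mol with zero-point energy: the correction amounts to +4.1 kcal/mol. Zero-point energy is what vibrations hold even at absolute zero; where two molecules join, part of their translation and rotation turns into new vibrations, which add to the product side's zero-point energy. For the 22,029 computed steps of whatever class in which two molecules become one, the largest with 28 non-hydrogen atoms, the median of the corrections is +4.5 kcal/mol and four in five fall between +3.4 kcal/mol and +5.6 kcal/mol; where no class is known, add 4.5 kcal/mol to the electronic reaction energy and keep a margin of 1.1 kcal/mol. That count is mostly of cycloadditions, though, and a whole class of any kind can lie outside its margin. For the 134 steps counted in this class alone the correction has a median of +4.1 kcal/mol and spans +3.8 kcal/mol to +4.7 kcal/mol in four cases of five; this step's own correction lies inside that range. On a further step of the class the estimate of the reaction energy with zero-point energy is its electronic reaction energy plus 4.1 kcal/mol, give or take 0.6 kcal/mol, as far as that range reaches from the median; neither margin says how accurate a reaction energy is at this level: each measures the spread of the correction. For this step the coarser estimate is -30.0 kcal/mol, the computed value -30.4 kcal/mol: 0.4 kcal/mol away, inside the coarser rule's margin of 1.1 kcal/mol. The class's rule on this step: -34.5 kcal/mol plus 4.1 kcal/mol gives -30.4 kcal/mol, which is the computed value to the tenth; on this step the class's rule is the closer of the two.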